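`C=[CH:9]C[C:5](N)=[C:8](N)[NH2:3]`

Six atoms make up the ring in which the bonds change at the saddle point: H3, N3, C8, C5, C9 and H9. The ring is read from the labelled reaction `C=[CH:9]C[C:5](N)=[C:8](N)[NH2:3]>>[H]/[N:3]=[C:8](\N)[C:5]1(N)C[C:9]1=C.[H][H]`. In the reactant `C=[CH:9]C[C:5](N)=[C:8](N)[NH2:3]`, N3 is an amino nitrogen on C8 and carries H3. C8 is joined by a double bond to C5, which bears an amino group of its own and a methylene group. That methylene group leads to C9, the inner carbon of a terminal vinyl group, and C9 carries H9.

The drawn structures show which bonds change. N3-H3 breaks and C9-H9 breaks, and the two freed hydrogen atoms are joined as H3-H9 forms, which gives the product `[H][H]`. C5-C9 forms, and with the methylene group between these two carbons a three-membered carbon ring closes in `[H]/[N:3]=[C:8](\N)[C:5]1(N)C[C:9]1=C`. The exocyclic methylene group stays on C9. Along the other side of the ring, C8-C5 drops to a single bond and C8-N3 rises to a double bond, so N3 ends as an imine nitrogen with one hydrogen left.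

The saddle point and the minima on both sides of it were optimised at one level only, and every other level is a single point on those structures. The convention for the energies comes now: the level is B3LYP-D3(BJ)/def2-SVP in the gas phase and the energies are given in electronic energy, unless something else is named; a barrier is counted from the minimum at the reactant end of the path. How high is the climb to this saddle point at the geometry's own level? What do the other two levels give for the same structures? By how much does each differ from the geometry's own level?

For the barriers, keeping the structures of the saddle point and of the minima on both sides as B3LYP-D3(BJ)/def2-SVP gave them, the barrier in electronic energy above the minimum at the reactant end of the path in the gas phase is 74.5 kcal/mol at B3LYP-D3(BJ)/def2-SVP, 76.2 kcal/mol at B3LYP/def2-SVP and 82.2 kcal/mol at M06-2X/def2-TZVP.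

The reaction energies belong in a paragraph of their own. At the geometry's own level the calculation finds a 38.0 kcal/mol reaction energy in electronic energy between the minima at the two ends of the path at B3LYP-D3(BJ)/def2-SVP in the gas phase. The single points yield a 37.7 kcal/mol reaction energy in electronic energy between the minima at the two ends of the path at B3LYP/def2-SVP//B3LYP-D3(BJ)/def2-SVP in the gas phase and a 37.7 kcal/mol reaction energy in electronic energy between the minima at the two ends of the path at M06-2X/def2-TZVP//B3LYP-D3(BJ)/def2-SVP in the gas phase.

The shifts against the geometry's own level come next, in the same order of levels. As for the dispersion term, at B3LYP-D3(BJ)/def2-SVP, in electronic energy, the D3(BJ) dispersion term lowers the barrier, counted from the minimum at the reactant end of the path, by 1.7 kcal/mol. For the remaining level, going from B3LYP-D3(BJ)/def2-SVP to M06-2X/def2-TZVP//B3LYP-D3(BJ)/def2-SVP, in electronic energy in the gas phase, raises the barrier, counted from the minimum at the reactant end of the path, by 7.7 kcal/mol.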